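Read the groups on the reacting atoms straight off the drawing: `[BH3-:6][NH3+:9].Cc1ccc(C[CH:5]=[O:4])cc1>>[BH2:6][NH2:9].Cc1ccc(C[CH2:5][OH:4])cc1`. In `[BH3-:6][NH3+:9]`, boron B6 carries three hydrogens, H6 among them, and nitrogen N9 carries three, H9 among them; the two atoms are joined to each other, with a formal negative charge on B6 and a formal positive charge on N9. In `Cc1ccc(C[CH:5]=[O:4])cc1`, the aldehyde carbon C5 bears one hydrogen, a double bond to O4, and a methylene group that links it to a benzene ring with a methyl group para to that link. As drawn, from left to right, this step is a transfer of two hydrogens from an amine borane to a carbonyl group.

H6 passes from B6 to C5, and H9 passes from N9 to O4. H6-C5 and H9-O4 are the two new bonds; B6-H6 and H9-N9 break, and C5-O4 drops to a single bond. One product is `Cc1ccc(C[CH2:5][OH:4])cc1`, an alcohol whose C5 carries two hydrogens and whose O4 carries the former H9. The other is `[BH2:6][NH2:9]`, where B6 and N9 each bear two hydrogens and neither atom has a formal charge.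

The level is B3LYP-D3(BJ)/def2-SVP throughout, and the kind of energy is electronic; a barrier is counted from the separated molecules; nothing was optimised in a solvent model: the gas-phase geometries are kept, and the energy in such a model is computed on them as they are. This step's barrier is 5.6 kcal/mol in a conductor-like polarizable continuum model of acetonitrile and 7.0 kcal/mol in the SMD (solvation model based on density) continuum model of acetonitrile: a change of +1.4 kcal/mol. Taking the 292 counted steps of the class together, eight of ten shifts lie from +1.1 kcal/mol to +1.6 kcal/mol, around a median of +1.4 kcal/mol; this step is one of the counted; it lies within that span. With a further step of the class in view, the class's rule gives that step's barrier in the SMD model of acetonitrile as the one in the conductor-like model of acetonitrile plus 1.4 kcal/mol; the margin that goes with the estimate is 0.3 kcal/mol, the farthest that the span runs from its median; the margin is as wide as the shift scatters in the class and says nothing of a model's accuracy. For the step at hand, 5.6 kcal/mol plus 1.4 kcal/mol gives 7.0 kcal/mol, the very value computed in the SMD model of acetonitrile, to the tenth; without the 1.4 kcal/mol of the rule the gap is 1.4 kcal/mol. On the same geometries the more reliable ωB97M-V/def2-TZVP puts this step's gas-phase barrier 7.0 kcal/mol higher than B3LYP-D3(BJ)/def2-SVP does.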